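Every bond stays in place through this step, and one drawing serves for both ends: `C[C:8]([CH3:2])(S(=[O:4])(c1ccc(Cl)cc1)=O)[C:9]([NH:1][c:3]1[cH:6]nc2c(cccc2)c1)=[O:7]`. The moving part is C9-N1, with the carbonyl carbon C9 on one side and N1 on the other. What happens here is a turn around the carbon-nitrogen bond of an N-aryl amide. C9 carries O7 and the quaternary carbon C8, which holds methyl groups and a sulfonyl group bearing a chlorophenyl ring, while N1 carries H1 and the quinoline ring through C3. The neural network potential OrbMol v2 yielded the coordinates and energies.

The forecaster started from the amide bond C9-N1, whose partial double-bond character meant that turning it would break the overlap between the nitrogen lone pair and the carbonyl. That overlap looked weaker here than in a simple alkyl amide, as the quinoline ring competed for the lone pair and the crowded quaternary C8 strained the planar start, while the electron-withdrawing sulfonyl group pushed slightly the other way. The forecaster took the start as the favoured arrangement, with the ring beside O7 and H1 reaching toward O4, and reasoned that losing this contact would offset the relief of strain, leaving the barrier near that of an ordinary anilide in the gas phase. At the end the ring would be pressed against C8 and forced out of plane with the hydrogen bond gone, so the end was judged clearly uphill, though stacking with the chlorophenyl ring might recover a little. At the saddle the forecaster pictured N1 as pyramidal and the axis as almost a single bond, perhaps stretched a little further by the crowding.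

Gas-phase electronic energy is meant, counted from the first minimum. The calculation gives us a saddle point 19.3 kcal/mol above the start. The path was followed from a single initial conformer. The step ends 7.5 kcal/mol above its start, which leaves a barrier of 11.8 kcal/mol for the way back. The guess of 15.5 kcal/mol for the barrier lay 3.8 kcal/mol too low. The guess for end minus start, 7.0 kcal/mol, turned out 0.5 kcal/mol too low.

Now we follow the atoms. Before the turn C3 stands on the side of O7, and after the turn H1 does. The torsion angle O7-C9-N1-H1 is about 170° before the turn, 63° in the transition structure and about 0° after the turn, and before the turn the torsion O7-C9-N1-C3 is about 10°, at the saddle point -73°, after the turn about 165°. C9-N1 goes from 1.36 Å through 1.43 Å at the saddle point to 1.36 Å. The forecast of 1.43 Å for the axis at the transition state met the computed value. C9-C8 runs from 1.54 Å before the turn to 1.53 Å at the saddle and to 1.54 Å after the turn. Before the turn the sum of the three bond angles at N1 is 356°, at the saddle point about 345°, after the turn 359°. At the transition state C3 and H1 straddle the carbonyl plane and lean toward O7. We turn to O4, on the sulfonyl group attached to C8. H1···O4 is 2.0 Å before the turn, 2.8 Å at the saddle point and 4.0 Å after the turn. A turn about C8-C9 comes with the motion. The torsion angle C2-C8-C9-O7 reads 34° at the saddle point, against about 0° before the turn and about 40° after the turn. A turn about N1-C3 comes with the motion. The departure from flat about N1-C3 reads about 25° at the transition state, against about 35° before the turn and about 70° after the turn. Just one of the two ways over the top was followed. The energies above belong to the path we traced. The potential imitates ωB97M-V in def2-TZVPD.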